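For the step `FC(F)(F)[C:1]#[N+:7][O-:2].O=[N+]([O-])c1ccc([N:5]=[C:3]=O)cc1>>O=[N+]([O-])c1ccc(-[n:5]2[c:1](C(F)(F)F)[n:7][o:2][c:3]2=O)cc1`, how high is the barrier at each level of theory on one set of geometries?

At the saddle point the reacting atoms form a ring of five atoms: C1, N7, O2, C3 and N5. The drawn structures show where these atoms come from. In the nitrile oxide, C1 carries the trifluoromethyl group and is triply bonded to N7, which bears O2. In the isocyanate, N5 carries the nitrophenyl ring and is doubly bonded to C3, which also holds a doubly bonded oxygen. Two bonds form, C1-N5 and O2-C3. N5-C3 drops to a single bond, and C1-N7, drawn triple on the left, stands double on the right.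

As drawn, from left to right, this step is a 1,3-dipolar cycloaddition of a nitrile oxide to an isocyanate.

What does the barrier come to, what is the reaction energy, and how far do these numbers differ from level to level? Here the level is B3LYP-D3(BJ)/def2-SVP in the gas phase, energies are told in electronic energy and a barrier is measured from the separated molecules, save where something else is named. The saddle point and the minima on both sides were optimised at this level, and every other level here is a single point on those geometries.

The calculation finds a barrier that comes to 20.8 kcal/mol above the separated molecules, in electronic energy at B3LYP-D3(BJ)/def2-SVP in the gas phase. Between the two sides of the step lies a -48.2 kcal/mol reaction energy between the separate, relaxed molecules of the two sides, in electronic energy at B3LYP-D3(BJ)/def2-SVP in the gas phase.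

Now the single points, taken one functional after another. The opening one yields a barrier that comes to 25.2 kcal/mol above the separated molecules, in electronic energy at B3LYP/6-31G(d)//B3LYP-D3(BJ)/def2-SVP in the gas phase. Its counterpart for the two sides is a -44.8 kcal/mol reaction energy between the separate, relaxed molecules of the two sides, in electronic energy at B3LYP/6-31G(d)//B3LYP-D3(BJ)/def2-SVP in the gas phase. How large is the shift in the barrier? Set against B3LYP-D3(BJ)/def2-SVP, B3LYP/6-31G(d)//B3LYP-D3(BJ)/def2-SVP raises the barrier, counted from the separated molecules, by 4.4 kcal/mol; both barriers are in electronic energy in the gas phase.

The second single point carries a different functional and a different basis set from the geometry's level. Here the step has a barrier that comes to 24.6 kcal/mol above the separated molecules, in electronic energy at PBE0-D3(BJ)/def2-TZVP//B3LYP-D3(BJ)/def2-SVP in the gas phase. The two sides are separated by a -50.4 kcal/mol reaction energy between the separate, relaxed molecules of the two sides, in electronic energy at PBE0-D3(BJ)/def2-TZVP//B3LYP-D3(BJ)/def2-SVP in the gas phase. What is the shift this time? Set against B3LYP-D3(BJ)/def2-SVP, PBE0-D3(BJ)/def2-TZVP//B3LYP-D3(BJ)/def2-SVP raises the barrier, counted from the separated molecules, by 3.8 kcal/mol; both barriers are in electronic energy in the gas phase.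

One level remains, again with its own functional and basis set. For the saddle point it yields a barrier that comes to 25.4 kcal/mol above the separated molecules, in electronic energy at M06-2X/6-311+G(d,p)//B3LYP-D3(BJ)/def2-SVP in the gas phase. The two sides of the step then stand at a -53.0 kcal/mol reaction energy between the separate, relaxed molecules of the two sides, in electronic energy at M06-2X/6-311+G(d,p)//B3LYP-D3(BJ)/def2-SVP in the gas phase. And the shift for this last level? Set against B3LYP-D3(BJ)/def2-SVP, M06-2X/6-311+G(d,p)//B3LYP-D3(BJ)/def2-SVP raises the barrier, counted from the separated molecules, by 4.6 kcal/mol; both barriers are in electronic energy in the gas phase.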